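Start with what the drawn structures show, and trust nothing further yet. In `FC(F)(F)[C:4]#[N+:8][O-:9]` the carbon C4 carries a trifluoromethyl group and is triply bonded to N8, which bears a formal positive charge; O9, at the end of the chain, bears the negative one. In `O=C/[CH:6]=[CH:5]/C(F)(F)F` the double bond C6-C5 has an aldehyde group on C6 and a second trifluoromethyl group on C5. The product `O=C[C@@H:6]1[C:4](C(F)(F)F)=[N:8][O:9][C@H:5]1C(F)(F)F` is a ring of five atoms as drawn, and reading it against the starting materials tells which bonds must change. C4-C6 forms and O9-C5 forms. C4-N8 drops to a double bond, and C6-C5 drops to a single bond. The whole step is `FC(F)(F)[C:4]#[N+:8][O-:9].O=C/[CH:6]=[CH:5]/C(F)(F)F>>O=C[C@@H:6]1[C:4](C(F)(F)F)=[N:8][O:9][C@H:5]1C(F)(F)F`.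

What does the saddle point look like? In the optimised structure the reacting atoms form a ring of five atoms, with the aldehyde's carbonyl group s-cis to the reacting double bond C6-C5. That geometry, like those of the minima on both sides, was found at B3LYP-D3(BJ)/def2-SVP in the gas phase; each further level is a single point on these geometries.

A sceptic then has to ask what a barrier for this step means. How high is it, and how much of the number belongs to the level that was chosen? What does each of the other two levels do to it? Before any energy is quoted, the convention must be fixed: unless something else is named, an energy here is an electronic energy at B3LYP-D3(BJ)/def2-SVP in the gas phase, and a barrier is counted from the separated molecules.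

Take the shifts before the barriers. With the basis set kept and another functional put in, set against B3LYP-D3(BJ)/def2-SVP, PBE0-D3(BJ)/def2-SVP//B3LYP-D3(BJ)/def2-SVP moves the barrier, counted from the separated molecules, by 0.3 kcal/mol, which counts as about the same, both in electronic energy in the gas phase. With both functional and basis set exchanged, set against B3LYP-D3(BJ)/def2-SVP, ωB97X-D/6-311+G(d,p)//B3LYP-D3(BJ)/def2-SVP raises the barrier, counted from the separated molecules, by 5.8 kcal/mol, both in electronic energy in the gas phase.

Only now do the barriers themselves answer the question of height, in the same order of levels: on the geometries optimised at B3LYP-D3(BJ)/def2-SVP, the saddle point's and those of the minima on both sides, the barrier in electronic energy above the separated molecules in the gas phase comes to 6.8 kcal/mol at B3LYP-D3(BJ)/def2-SVP, 7.1 kcal/mol at PBE0-D3(BJ)/def2-SVP and 12.6 kcal/mol at ωB97X-D/6-311+G(d,p).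

What does the step release once the two new bonds are closed? At the geometry's own level the calculation finds a reaction energy in electronic energy between the separate, relaxed molecules of the two sides at B3LYP-D3(BJ)/def2-SVP in the gas phase that comes to -45.9 kcal/mol. The second level has a reaction energy in electronic energy between the separate, relaxed molecules of the two sides at PBE0-D3(BJ)/def2-SVP//B3LYP-D3(BJ)/def2-SVP in the gas phase that comes to -52.7 kcal/mol. For the third, the computed value is a reaction energy in electronic energy between the separate, relaxed molecules of the two sides at ωB97X-D/6-311+G(d,p)//B3LYP-D3(BJ)/def2-SVP in the gas phase that comes to -49.4 kcal/mol.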